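A: Start at the reactant end of the path, where every bond stands as drawn: `CO[C:9](=[CH2:8])[CH-:2][N+:1]#[C:7]C(F)F`. N1 carries a formal positive charge and is triple-bonded to C7, and C7 bears the difluoromethyl group. C2 carries a formal negative charge and is joined to N1 on one side and to C9 on the other. C9 bears the methoxy group and is double-bonded to C8, a methylene end.

B: What is drawn on the other side?

A: The drawn product is `CO[C:9]1=[CH:2][N:1]=[C:7](C(F)F)[CH2:8]1`. It holds a five-membered ring, and it carries no formal charge. Going round the ring, C9 is joined to C2, C2 to N1, N1 to C7, C7 to C8 and C8 back to C9.

B: Which bonds have to change?

A: One bond forms, C7-C8, between the carbon that bears the difluoromethyl group and the methylene end. C2-C9 rises to a double bond, C9-C8 drops to a single bond, and N1-C7 drops from a triple to a double bond.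

B: Then give the step its name.

A: As drawn, from left to right, this step is a 1,5-electrocyclisation of a C-vinyl nitrile ylide.

B: In what terms do we count?

A: What follows is electronic energy at B3LYP-D3(BJ)/def2-SVP in the gas phase, with each barrier counted from the minimum at the reactant end of the path, wherever nothing else is named. By bond order is meant the Wiberg bond order in the IAO basis, by charge the IAO charge.

B: Three things are open: the place of the transition state, the height of the barrier, and the progress of C7-C8 along the path. Where does the transition state lie?

A: 29% of the stretch of the path in which the bonds change lies before the transition state.

B: How far has the forming bond C7-C8 come there?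

A: Early or late is judged here by the bond order: the forming bond has come 23% of its way at the transition state (early under 40%, late over 60%), which makes it early; the place on the way, in per cent of the stretch, is a second measure. The pair to watch at that place is C7 and C8: 29% of the way along the stretch of the path in which the bonds change, the electronic energy at B3LYP-D3(BJ)/def2-SVP in the gas phase lies 12.2 kcal/mol above the minimum at the reactant end of the path; C7-C8 measures 2.46 Å (bond order 0.27).

B: How high is the barrier?

A: The calculation gives a 12.2 kcal/mol barrier at B3LYP-D3(BJ)/def2-SVP in the gas phase, in electronic energy, above the minimum at the reactant end of the path. Beside it stands an 11.4 kcal/mol barrier at ωB97M-V/def2-TZVP//B3LYP-D3(BJ)/def2-SVP in the gas phase, in electronic energy, above the minimum at the reactant end of the path.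

B: Where does C7-C8 reach half of its change?

A: C7-C8 reaches half of its change at 52% of the stretch of the path in which the bonds change. As for the profile, the path has a single stage.

B: What stands at C7 and C8 near the close of the stretch?

A: For C7 and C8 once more, 97% of the way along the stretch of the path in which the bonds change, the electronic energy at B3LYP-D3(BJ)/def2-SVP in the gas phase lies 25.1 kcal/mol below the minimum at the reactant end of the path; C7-C8 measures 1.65 Å (bond order 0.94). The point at 97% of that stretch is not the path's end: its energy stands 16.7 kcal/mol above the minimum at the product end of the path. The step has a -41.8 kcal/mol reaction energy at B3LYP-D3(BJ)/def2-SVP in the gas phase, in electronic energy, between the minima at the two ends of the path.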